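Notes on one swap. The diene `[CH2:9]=[CH:5][C:4](=[CH2:2])Br` carries bromine on C4, and its two ends are the methylene carbons C2 and C9. The chloro member's partner is `[CH2:6]=[C:3](Cl)C(=O)OC`, with the ester group and chlorine both on C3 and a bare methylene end at C6. The fluoro member's partner is `[CH2:6]=[C:3](F)C(=O)OC`, the same molecule with fluorine in place of chlorine. Two bonds form: C9-C6 and C2-C3. C4-C2 drops to a single bond, C9-C5 drops to a single bond, C6-C3 drops to a single bond and C5-C4 rises to a double bond. A ring of six atoms closes in the product. The swap sits directly on C3, an atom that gains a bond.

The forecaster reasoned that the two halogens would pull in opposite directions. Chlorine should lower the accepting orbital of the partner a little further, and fluorine should give electrons back into the double bond. That alone would favour the chloro member. The forecaster argued that the small fluorine would leave the approach of C2 to C3 freer. It also expected C3 to change from trigonal to tetrahedral at a smaller distortion cost with fluorine. The forecaster judged that this distortion cost would outweigh the orbital effect of chlorine. The forecaster concluded that the fluoro member would have the lower barrier. It guessed a definite size for that gap too.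

The level is ωB97M-V/def2-TZVP//B3LYP-D3(BJ)/def2-SVP in the gas phase and the energies are given in electronic energy, unless something else is named; a barrier is counted from the separated molecules. On the order of the two barriers, the blind forecast that the fluoro member would have the lower barrier does not hold: the barrier in electronic energy above the separated molecules at ωB97M-V/def2-TZVP//B3LYP-D3(BJ)/def2-SVP in the gas phase for the fluoro member, 18.8 kcal/mol, is higher than that for the chloro member, 17.2 kcal/mol. The blind forecast of 1.5 kcal/mol for the gap by which the fluoro member would lie below the other, both barriers taken in electronic energy above the separated molecules at ωB97M-V/def2-TZVP//B3LYP-D3(BJ)/def2-SVP in the gas phase, came out 3.1 kcal/mol too large. From the chloro side, the barrier in electronic energy above the separated molecules at ωB97M-V/def2-TZVP//B3LYP-D3(BJ)/def2-SVP in the gas phase of the chloro member lies 1.6 kcal/mol below that of the fluoro member.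

Now the transition states, taking C2-C3 at the changed atom and then its partner C9-C6. The bond orders are of Wiberg's kind, in the IAO basis, at B3LYP-D3(BJ)/def2-SVP. The transition state is early in both members. For the progress of the forming bonds, the two members are about the same in the mean share of their change in bond order that the two forming bonds have made, the share of its change in bond order that C9-C6 has made and the share of its change in bond order that C2-C3 has made, all at the transition state. Within the chloro member alone, at the transition state of the chloro member, C2-C3 is less advanced than C9-C6. How evenly do the two bonds change? The optimised structures show a synchronicity of 0.70 at the transition state of the chloro member, beside a synchronicity of 0.75 at the transition state of the fluoro member.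

Next, where the step ends, with the ring closed: the reaction energy in electronic energy between the separate, relaxed molecules of the two sides at ωB97M-V/def2-TZVP//B3LYP-D3(BJ)/def2-SVP in the gas phase for the fluoro member, -50.0 kcal/mol, and that for the chloro member, -50.5 kcal/mol, are about the same. One more pair of barriers closes these notes. The barrier in electronic energy above the separated molecules at B3LYP-D3(BJ)/def2-SVP in the gas phase for the fluoro member, 11.2 kcal/mol, is higher than that for the chloro member, 9.5 kcal/mol.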